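The exam question: what barrier and what reaction energy does the step `c1ccc([C:5]#[N+:3][S-:6])cc1.COC(=O)OC[C:4]#[CH:7]>>COC(=O)OC[c:4]1[s:6][n:3][c:5](-c2ccccc2)[cH:7]1` have at each level of theory, and how far does each barrier lie from the barrier at the level where the geometries were optimised?

Two bonds have to be made, C5-C7 and S6-C4. On the left, C5 bears the phenyl ring and is triply bonded to N3, which carries the positive charge and holds S6 with the negative one. In the alkyne, C4 bears the methylene group with the methyl carbonate, and C7 is the terminal carbon. The two new bonds close a five-membered ring of S6, N3, C5, C7 and C4, and on the right C5-N3 and C7-C4 are both bonds of that ring. As drawn, from left to right, this step is a 1,3-dipolar cycloaddition of a nitrile sulfide to an alkyne.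

The saddle point and the minima on both sides were optimised at B3LYP-D3(BJ)/def2-SVP in the gas phase, and every other level is a single point on those geometries. How high is the barrier at the geometry's own level? What do the five single points give for this saddle point? Unless something else is named, an energy here is an electronic energy at B3LYP-D3(BJ)/def2-SVP in the gas phase and a barrier is counted from the separated molecules.

The step as drawn has a barrier that comes to 4.8 kcal/mol above the separated molecules, in electronic energy at B3LYP-D3(BJ)/def2-SVP in the gas phase. The first single point yields a barrier that comes to 11.9 kcal/mol above the separated molecules, in electronic energy at B3LYP/6-31G(d)//B3LYP-D3(BJ)/def2-SVP in the gas phase. Next in line comes a barrier that comes to 4.4 kcal/mol above the separated molecules, in electronic energy at PBE0-D3(BJ)/def2-SVP//B3LYP-D3(BJ)/def2-SVP in the gas phase. The basis set alone differs in the third single point, which gives a barrier that comes to 6.1 kcal/mol above the separated molecules, in electronic energy at PBE0-D3(BJ)/def2-TZVP//B3LYP-D3(BJ)/def2-SVP in the gas phase. Two further single points remain. The fourth yields a barrier that comes to 9.8 kcal/mol above the separated molecules, in electronic energy at M06-2X/6-311+G(d,p)//B3LYP-D3(BJ)/def2-SVP in the gas phase. The fifth gives a barrier that comes to 10.6 kcal/mol above the separated molecules, in electronic energy at ωB97X-D/6-311+G(d,p)//B3LYP-D3(BJ)/def2-SVP in the gas phase.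

What separates the two sides of the arrow, once the ring has closed? The geometry's own level has a reaction energy of -83.3 kcal/mol between the separate, relaxed molecules of the two sides, in electronic energy at B3LYP-D3(BJ)/def2-SVP in the gas phase. The first single point yields a reaction energy of -75.0 kcal/mol between the separate, relaxed molecules of the two sides, in electronic energy at B3LYP/6-31G(d)//B3LYP-D3(BJ)/def2-SVP in the gas phase. The second gives a reaction energy of -93.7 kcal/mol between the separate, relaxed molecules of the two sides, in electronic energy at PBE0-D3(BJ)/def2-SVP//B3LYP-D3(BJ)/def2-SVP in the gas phase. The third comes to a reaction energy of -91.8 kcal/mol between the separate, relaxed molecules of the two sides, in electronic energy at PBE0-D3(BJ)/def2-TZVP//B3LYP-D3(BJ)/def2-SVP in the gas phase. From the fourth there is a reaction energy of -81.0 kcal/mol between the separate, relaxed molecules of the two sides, in electronic energy at M06-2X/6-311+G(d,p)//B3LYP-D3(BJ)/def2-SVP in the gas phase. The fifth yields a reaction energy of -83.8 kcal/mol between the separate, relaxed molecules of the two sides, in electronic energy at ωB97X-D/6-311+G(d,p)//B3LYP-D3(BJ)/def2-SVP in the gas phase.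

How far, then, does each single point lie from the geometry's own level? The shifts come here in the same order as the barriers. For the first single point, from B3LYP-D3(BJ)/def2-SVP to B3LYP/6-31G(d)//B3LYP-D3(BJ)/def2-SVP the barrier, counted from the separated molecules, rises by 7.1 kcal/mol; both barriers are in electronic energy in the gas phase. For the second, from B3LYP-D3(BJ)/def2-SVP to PBE0-D3(BJ)/def2-SVP//B3LYP-D3(BJ)/def2-SVP the barrier, counted from the separated molecules, moves by 0.4 kcal/mol: the two values count as about the same; both barriers are in electronic energy in the gas phase. With the other basis set of the third, from B3LYP-D3(BJ)/def2-SVP to PBE0-D3(BJ)/def2-TZVP//B3LYP-D3(BJ)/def2-SVP the barrier, counted from the separated molecules, rises by 1.3 kcal/mol; both barriers are in electronic energy in the gas phase. For the fourth, from B3LYP-D3(BJ)/def2-SVP to M06-2X/6-311+G(d,p)//B3LYP-D3(BJ)/def2-SVP the barrier, counted from the separated molecules, rises by 5.0 kcal/mol; both barriers are in electronic energy in the gas phase. The fifth closes the row: from B3LYP-D3(BJ)/def2-SVP to ωB97X-D/6-311+G(d,p)//B3LYP-D3(BJ)/def2-SVP the barrier, counted from the separated molecules, rises by 5.8 kcal/mol; both barriers are in electronic energy in the gas phase.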